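`C[C:6](=O)[O:8]/[C:2](C)=[CH:3]\[C:1](c1ccco1)=[O:7]`

O7-C6 has to be made and O8-C6 has to be broken in the reaction as drawn: `C[C:6](=O)[O:8]/[C:2](C)=[CH:3]\[C:1](c1ccco1)=[O:7]>>C[C:6](=O)[O:7]/[C:1](c1ccco1)=[CH:3]\[C:2](C)=[O:8]`. Let us read the left side slowly. C6 is the carbonyl carbon of the acyl group, and it carries a methyl group. It is joined to O8, and O8 stands on C2, which carries a second methyl group. C2 is double-bonded to C3, C3 is joined to C1, and C1 carries the furan ring and the carbonyl oxygen O7.

Now the right side. O7 carries the acyl group, C1 keeps the furan ring, the double bond runs between C1 and C3, and C2 is a ketone carbon with its methyl group and O8. Four more bonds go on our list, then: C1-C3 rises to a double bond, C2-O8 rises to a double bond, O7-C1 drops to a single bond, and C3-C2 drops to a single bond. C6 keeps its methyl group and its own carbonyl oxygen on both sides of the arrow; what it exchanges is the oxygen it is bound to, O8 on the left, O7 on the right.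

The step drawn here, read from left to right, is a 1,5-shift of an acyl group between the two oxygens of an enol ester of a 1,3-dicarbonyl compound.

We fix our terms as we step onto the path. Energies are given in electronic energy at B3LYP-D3(BJ)/def2-SVP in the gas phase, unless something else is named, and a barrier is counted from the minimum at the reactant end of the path. By bond order is meant the Wiberg bond order in the IAO basis, by charge the IAO charge.

We keep our eyes on C6 and its two oxygens, O7 and O8. In the calculation, 1% into the stretch of the path in which the bonds change, the electronic energy at B3LYP-D3(BJ)/def2-SVP in the gas phase stands at 2.2 kcal/mol above the minimum at the reactant end of the path; O7-C6 is 2.37 Å long (bond order 0.06), O8-C6 is 1.41 Å long (0.91).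

Where does the transition state lie on this path? The transition state comes at 53% of the stretch of the path in which the bonds change. Judged by how far the bond changes have come, the transition state is central.

How high does the path climb to reach it? The calculation gives a barrier in electronic energy above the minimum at the reactant end of the path at B3LYP-D3(BJ)/def2-SVP in the gas phase that comes to 12.5 kcal/mol. Beside it stands a barrier in electronic energy above the minimum at the reactant end of the path at ωB97M-V/def2-TZVP//B3LYP-D3(BJ)/def2-SVP in the gas phase that comes to 14.3 kcal/mol.

Now the two bonds at C6: do O7-C6 and O8-C6 change together or one after the other? Along the path O8-C6 and O7-C6 change together. O8-C6 is half changed at 52% of the stretch of the path in which the bonds change, and O7-C6 is half changed at 54% of that stretch.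

We return to C6 and its two oxygens. There, 53% into the stretch of the path in which the bonds change, the electronic energy at B3LYP-D3(BJ)/def2-SVP in the gas phase stands at 12.5 kcal/mol above the minimum at the reactant end of the path; O7-C6 is 1.74 Å long (bond order 0.48), O8-C6 is 1.74 Å long (0.47).

The point at 53% of that stretch is not the path's end: its energy stands 12.4 kcal/mol above the minimum at the product end of the path. The step has a reaction energy of 0.1 kcal/mol in electronic energy between the minima at the two ends of the path at B3LYP-D3(BJ)/def2-SVP in the gas phase.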